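Note to self on this step: at the transition state, which of the new bonds is the shorter one?

The step as drawn: `c1(cc2c(cc1)nc(C)c(n2)-c1ccccc1)NC[C:1]#[CH:9].[N-:3]=[N+:2]=[N:8]C1CCCCC1>>[c:1]1([cH:9][n:8]([n:2][n:3]1)C1CCCCC1)CNc1ccc2c(c1)nc(c(n2)C)-c1ccccc1`.

The drawing shows a cycloaddition of an azide to a terminal alkyne that gives the 1,4-triazole.

Read the structures slowly. In the substrate, C9 is the terminal alkyne carbon and carries only its hydrogen. C1 is the inner alkyne carbon and carries a methylene group. That methylene is joined to an amine nitrogen on the fused ring system, and the same ring system bears the methyl and phenyl groups. In the cyclohexyl azide, N8 carries the cyclohexyl group, N2 is the central nitrogen and N3 the terminal one.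

In the product, C9-N8 forms and C1-N3 forms. The product holds a five-membered triazole ring. C9-C1, N8-N2 and N2-N3 all stay bonded in the drawing.

Open points. How long are the new bonds at the saddle point? How much bond order do they have there? What has become of C9-C1, drawn triple in the substrate, and of N8-N2 and N2-N3, drawn double in the azide?

Terms: GFN2-xTB yielded both the charges and the Wiberg bond orders. A neural network potential named OrbMol v2 yielded both energies and geometries. The potential stands in for ωB97M-V/def2-TZVPD. A small network trained on like steps at the potential's target DFT level corrected geometries and energies alike.

Lengths come first. C9-N8 at the saddle, 2.07 Å, is shorter than C1-N3, 2.17 Å.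

For the same pair the computation finds a C9-N8 bond order of 0.31 at the saddle and a C1-N3 bond order of 0.28. The alkyne carbons share a C9-C1 bond order of 2.55. Within the azide unit, the computed structure shows an N8-N2 bond order of 1.45 and an N2-N3 bond order of 2.10.

For comparison, the computed geometry of the new ring has C9-N8 measuring 1.35 Å in the path's last minimum and C1-N3 at 1.36 Å at the product end.

Now the energies.

One convention: energies are gas-phase electronic energy, measured from the complex of both partners.

What is the barrier? The computation gives an activation barrier of 27.4 kcal/mol. The start is one located arrangement of the partners, in one conformer, which need not be the lowest.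

Where does the step finish? The computed step has a reaction energy that comes to -64.8 kcal/mol from one end of the path to the other.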